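`N#C[C:3]#[N+:9][O-:1].CC[C:5]#[C:6]C(=O)OC`

Five atoms make up the ring in which the bonds change: C3, N9 and O1 of `N#C[C:3]#[N+:9][O-:1]`, and C5 and C6 of `CC[C:5]#[C:6]C(=O)OC`. C3 is triple-bonded to N9 and also bears the cyano group. N9 carries the positive formal charge and is bonded to O1, which carries the negative one. C5 is triple-bonded to C6; C5 bears an ethyl group, and C6 bears the methyl ester group.

In `CC[c:5]1[c:3](C#N)[n:9][o:1][c:6]1C(=O)OC` these five atoms are closed into a ring. C3 is now bonded to C5, and O1 to C6, so two bonds form: C3-C5 and O1-C6. The cyano group stays on C3, the ethyl group on C5 and the ester group on C6. N9 and O1 stay bonded to each other, and on the right neither carries a formal charge. C3-N9 and C5-C6, triple as drawn on the left, are ring bonds on the right.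

As drawn, from left to right, this step is a 1,3-dipolar cycloaddition of a nitrile oxide to an alkyne.

Where on the path does the transition state lie? The path is followed from the reactant end, through the stretch in which the bonds change. For the numbers along it, unless something else is named, an energy here is an electronic energy at B3LYP-D3(BJ)/def2-SVP in the gas phase, and a barrier is counted from the complex of the two partners. Also, the bond orders are of Wiberg's kind, in the IAO basis. The transition state lies at 22% of the stretch of the path in which the bonds change. Judged by how far the bond changes have come, the transition state is early.

What there is to look at in the molecule at that point is the pair of contacts between the two partners, C3 with C5 and O1 with C6. 22% into the stretch of the path in which the bonds change, the electronic energy at B3LYP-D3(BJ)/def2-SVP in the gas phase stands at 19.3 kcal/mol above the complex of the two partners; C3-C5 is 2.19 Å long (bond order 0.27), O1-C6 is 2.41 Å long (0.17).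

How high is the climb to the transition state? The computed climb comes out as a barrier of 19.3 kcal/mol in electronic energy above the complex of the two partners at B3LYP-D3(BJ)/def2-SVP in the gas phase. Beside it stands a barrier of 20.1 kcal/mol in electronic energy above the complex of the two partners at ωB97M-V/def2-TZVP//B3LYP-D3(BJ)/def2-SVP in the gas phase.

Do the two new bonds change together, or one after the other? Along the path C3-C5 changes before O1-C6. Each of the two has its own mark on the path: C3-C5 reaches half of its change at 41% of the stretch of the path in which the bonds change, and O1-C6 reaches half of its change at 59% of that stretch.

How many stages does the path have? The path has a single stage.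

Further along the path, the same two contacts are the thing to look at once more. 76% into the stretch of the path in which the bonds change, the electronic energy at B3LYP-D3(BJ)/def2-SVP in the gas phase stands at 22.5 kcal/mol below the complex of the two partners; C3-C5 is 1.53 Å long (bond order 1.03), O1-C6 is 1.82 Å long (0.75). The point at 76% of that stretch is not the path's end: its energy stands 50.0 kcal/mol above the minimum at the product end of the path. The calculation gives a reaction energy of -72.5 kcal/mol in electronic energy between the minima at the two ends of the path at B3LYP-D3(BJ)/def2-SVP in the gas phase. On the same geometries the more reliable ωB97M-V/def2-TZVP gives this step a reaction energy of -82.0 kcal/mol.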